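`[H]/N=[C:9](/[C:1](=N\[H])[C:2](C)=O)[NH2:4]`

Which atoms make up the ring in which the bonds change? At the saddle point of this step they are C1, C2, N4 and C9, a ring of four atoms, in the reaction `[H]/N=[C:9](/[C:1](=N\[H])[C:2](C)=O)[NH2:4]>>C[C:2](=O)[NH2:4].N=[C:9]=[C:1]=N`. What changes in this step is this: a carbon-nitrogen bond forms, a carbon-carbon bond breaks, a carbon-nitrogen bond breaks and a carbon-carbon single bond becomes a double bond; the class of this step holds steps that start from one molecule, taken from two public data sets and computed anew, that share one pattern of such changes with it. The sorting looks at the changing bonds and at which of them share an atom, at nothing beyond in the molecule; the members hold up to 10 non-hydrogen atoms.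

What is the starting molecule? It is an open chain of three carbons, C9, C1 and C2, in that order, with C1 in the middle, joined by single bonds to its two neighbours. C9 carries the amino group, whose nitrogen is N4, and a doubly bonded imine nitrogen with its hydrogen. C1 carries a second imine nitrogen with its hydrogen. C2 is a ketone carbon, doubly bonded to oxygen and bearing a methyl group. Neither C1 nor C9 bears a hydrogen.

Which bonds change? C2-N4 forms, linking the amino nitrogen to the ketone carbon. C1-C2 breaks and C9-N4 breaks. C1-C9 rises to a double bond.

What is new in the products? The one molecule gives two. In acetamide, `C[C:2]([NH2:4])=O`, C2 bears N4 as its new neighbour. In `N=[C:9]=[C:1]=N`, a chain of two carbons with an imine nitrogen at each end, C1 and C9 are doubly bonded to each other, and each of them has two double bonds.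

In this class one molecule passes through the saddle point; level, geometries and harmonic frequencies: B3LYP-D3(BJ)/def2-SVP, gas phase; both barriers count from the minimum at the reactant end of the path. Zero-point energy is what a molecule's vibrations keep at absolute zero; a barrier takes in its change from starting point to saddle point. This step has an electronic barrier of 87.6 kcal/mol; with zero-point energy it stands at 84.3 kcal/mol: a correction of -3.3 kcal/mol. 387 steps counted for the class: a median correction of -2.6 kcal/mol, four in five between -3.4 kcal/mol and -1.6 kcal/mol; this step's correction lies inside that range. With 2.6 kcal/mol taken off, the electronic barrier met the barrier with zero-point energy within 1.0 kcal/mol in at least four of five counted steps; the same serves for a further step of the class. The rule's answer for this step is 85.0 kcal/mol, the calculated barrier 84.3 kcal/mol; they part by 0.7 kcal/mol: inside the margin.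

How often such an estimate holds was counted on some computed cases of the class; for further cases it may hold less often.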